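`Cl[c:3]1o[cH:5][cH:1][cH:4]1.FC(F)[CH:9]=[O:8]`

C5-C9 and C3-O8 have to form in `Cl[c:3]1o[cH:5][cH:1][cH:4]1.FC(F)[CH:9]=[O:8]>>FC(F)[C@@H:9]1[C@@H:5]2O[C@@:3](Cl)([CH:4]=[CH:1]2)[O:8]1`. Along the same path C9-O8 drops to a single bond, C5-C1 and C4-C3 each drop to a single bond, and C1-C4 rises to a double bond. C5 and C3 are the two ring carbons bonded to the ring oxygen of `Cl[c:3]1[cH:4][cH:1][cH:5]o1`, and C3 also carries the chlorine. C9 and O8 are the two ends of the carbonyl group of the partner.

What changes between the two reactions? The ring stays as it is, and the group on C9 differs. In `[O:8]=[CH:9]C(F)F` that group is difluoromethyl, a carbon with two fluorines and one hydrogen. In `[O:8]=[CH:9]C1OCCO1` it is 1,3-dioxolan-2-yl, a five-membered ring bonded to C9 through the carbon between its two oxygens. C9 is itself one end of the new bond C5-C9: the change sits directly on a reacting atom, and O8 is its neighbour. Three questions stand open. How high is the barrier with each group? Does the change at C9 reach the two forming bonds alike? Where does each step end?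

Take the barrier. As a convention, unless something else is named, barriers are counted from the separated molecules and given in electronic energy, in the gas phase, at ωB97M-V/def2-TZVP//B3LYP-D3(BJ)/def2-SVP. The members are compared by their exo transition states, and the endo ones are left out. Between the two groups on C9, from the difluoromethyl member to the 1,3-dioxolan-2-yl member the barrier in electronic energy above the separated molecules at ωB97M-V/def2-TZVP//B3LYP-D3(BJ)/def2-SVP in the gas phase goes up by 2.6 kcal/mol, from 17.1 kcal/mol to 19.7 kcal/mol.

Now the transition states of the two members, one bond at a time. Bond orders are Wiberg bond orders in the IAO basis, at B3LYP-D3(BJ)/def2-SVP. C5-C9 is the bond that ends on the changed carbon, and the question is how it stands against C3-O8 in each member. C5-C9 is further along than C3-O8 at the transition state of the difluoromethyl member. And with the 1,3-dioxolan-2-yl group? At the transition state of the 1,3-dioxolan-2-yl member, C3-O8 is less advanced than C5-C9.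

Next comes C3-O8, which ends on O8, the neighbour of the changed carbon. How much of its change in bond order has it made in each member, how much has C5-C9 made, and how evenly do the two run? The two members are about the same in the mean share of their change in bond order that the two forming bonds have made, the share of its change in bond order that C5-C9 has made, the share of its change in bond order that C3-O8 has made and the synchronicity, all at the transition state.

Where on the path do the saddle points stand? The transition state is central in both members.

The end of the step is the remaining question. The reaction energy in electronic energy between the separate, relaxed molecules of the two sides at ωB97M-V/def2-TZVP//B3LYP-D3(BJ)/def2-SVP in the gas phase for the 1,3-dioxolan-2-yl member, -4.6 kcal/mol, is higher than that for the difluoromethyl member, -7.2 kcal/mol.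

A second reading of the two barriers remains, from the method that gave the geometries: the barrier in electronic energy above the separated molecules at B3LYP-D3(BJ)/def2-SVP in the gas phase for the 1,3-dioxolan-2-yl member, 17.4 kcal/mol, is higher than that for the difluoromethyl member, 14.7 kcal/mol.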